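`O=[S:2]1(=O)[CH2:7][C:9](C(F)F)=[CH:1][C@@H:6]1c1ccccc1>>O=[S:2]=O.FC(F)[C:9](=[CH2:7])/[CH:1]=[CH:6]/c1ccccc1`

`O=[S:2]1(=O)[CH2:7][C:9](F)=[CH:1][C@@H:6]1c1ccccc1>>O=[S:2]=O.F[C:9](=[CH2:7])/[CH:1]=[CH:6]/c1ccccc1`

Read from left to right, both reactions drawn here are of one class: each is a cheletropic loss of sulfur dioxide from a 3-sulfolene to a diene.

The single change between the two structures stands on C9: the difluoromethyl member carries a difluoromethyl group there, the fluoro member a fluorine atom. Each reactant is a five-membered cyclic sulfone with one carbon-carbon double bond in the ring. Going round the ring from sulfur, S2 is bonded to the methylene carbon C7, C7 to C9, C9 by the double bond to C1, C1 to C6, and C6 back to S2. S2 also bears two oxygen atoms, and C6 is a stereocentre bearing a phenyl group and one hydrogen. In both members two bonds break, C7-S2 and C6-S2, and the sulfur leaves the ring with its two oxygen atoms as sulfur dioxide. C7-C9 rises to a double bond, C1-C6 rises to a double bond, and C9-C1 drops to a single bond. The changed group sits next to a breaking bond: C9 holds no bond to sulfur and is directly bonded to C7, one end of C7-S2. C9 is also the atom shared by C7-C9 and C9-C1. The carbon product of each member is an open-chain diene: C7 is its methylene end, C9 carries the varied group, and C6 carries the phenyl group, with the C1-C6 double bond drawn trans.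

Every barrier below is an electronic energy in the gas phase; either member's barrier starts from the reactant at its lowest located minimum; one set of geometries, from B3LYP-D3(BJ)/def2-SVP, serves both levels; which barrier is the lower is said only for gaps over 1.0 kcal/mol. At B3LYP-D3(BJ)/def2-SVP, the difluoromethyl member has a barrier of 15.3 kcal/mol and the fluoro member one of 14.6 kcal/mol: the two lie 0.7 kcal/mol apart, too close to call. At ωB97M-V/def2-TZVP one finds a barrier of 29.2 kcal/mol for the difluoromethyl member and of 28.0 kcal/mol for the fluoro member: the two lie 1.2 kcal/mol apart, and the fluoro member has the lower barrier. Set against B3LYP-D3(BJ)/def2-SVP, ωB97M-V/def2-TZVP moves the difluoromethyl member's barrier by +13.9 kcal/mol and the fluoro member's by +13.4 kcal/mol; the gap between the two, counted as the fluoro member's barrier less the difluoromethyl member's, changes from -0.7 kcal/mol to -1.2 kcal/mol, by 0.5 kcal/mol. With 397 pairs of 293 reactions of this class counted, a gap moves by 0.6 kcal/mol in the median where a barrier moves by 13.9 kcal/mol (sizes alone), and by 1.1 kcal/mol or less in eight pairs of ten; 225 of the pairs have a gap that is called at B3LYP-D3(BJ)/def2-SVP: at ωB97M-V/def2-TZVP the order is kept in 188 of these, turned round in none and too close to call in 37; this pair is one of those counted. If a further pair of this class is in question, the gap at B3LYP-D3(BJ)/def2-SVP carries over to ωB97M-V/def2-TZVP as it is, within 1.1 kcal/mol in eight cases of ten; a single barrier is another matter: its median move, 13.9 kcal/mol, is at least twice the gap's, 0.6 kcal/mol; what is counted is what the change of level does to a pair's gap, not the error of either level. Worked on this pair: a move of 0.5 kcal/mol, within the allowance of 1.1 kcal/mol; and an order that cannot be called at B3LYP-D3(BJ)/def2-SVP is called at ωB97M-V/def2-TZVP: the lower barrier is the fluoro member's.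

How often such an estimate holds was counted on some computed cases of the class; for further cases it may hold less often.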